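As drawn in `C/[N+:8]([CH2-:4])=[CH:5]/C#N.CO/[CH:2]=[CH:7]/C>>CO[C@@H:2]1[CH2:4][N:8](C)[C@H:5](C#N)[C@H:7]1C`, a cyano group and one hydrogen sit on C5 and two hydrogens on C4, the two ends of the three-atom unit C4, N8, C5, while a methyl group sits on its middle atom, N8. On the other partner, a methoxy group sits on C2 and a methyl group on C7. As drawn, from left to right, this step is a 1,3-dipolar cycloaddition of an azomethine ylide to an alkene. The left side holds two molecules. The first, `[CH2-:4]/[N+:8](C)=[CH:5]\C#N`, carries a formal positive charge on N8 and a formal negative charge on C4, with a double bond drawn from N8 to C5; the second, `C/[CH:7]=[CH:2]/OC`, has its carbon-carbon double bond between C2 and C7. The right side holds one molecule, `CO[C@@H:2]1[CH2:4][N:8](C)[C@H:5](C#N)[C@H:7]1C`, a neutral five-membered ring of four carbons and one nitrogen. Two bonds are new there: C5-C7 forms, and C4-C2 forms. C7-C2 drops to a single bond. The double bond drawn between N8 and C5 is gone, and the two formal charges with it. Each of the carbons C2, C5 and C7 is a stereocentre in the product, drawn with a defined configuration. Each reaction energy is taken between the separate, relaxed molecules of the two sides; all energies are electronic energies in the gas phase; only the level of the energy changes: the geometries are those of B3LYP-D3(BJ)/def2-SVP. This step's reaction energy reads -53.0 kcal/mol at B3LYP-D3(BJ)/def2-SVP and -46.9 kcal/mol at B3LYP-D3(BJ)/def2-TZVP: the reaction energy shifts by +6.1 kcal/mol. Among the 449 steps counted for this class, the shift has a median of +6.7 kcal/mol, eight of ten from +5.9 kcal/mol to +8.0 kcal/mol; this step is among those counted and lies inside that span. For a further step in this class, the reaction energy at B3LYP-D3(BJ)/def2-TZVP is estimated as the one at B3LYP-D3(BJ)/def2-SVP plus 6.7 kcal/mol; the margin is 1.3 kcal/mol (how far the span above reaches from its median); that margin is on the change of level alone. For this step the rule yields -53.0 kcal/mol plus 6.7 kcal/mol, that is -46.3 kcal/mol; the value computed at B3LYP-D3(BJ)/def2-TZVP is -46.9 kcal/mol; the difference, 0.6 kcal/mol, is inside the margin. On the same geometries the more reliable ωB97M-V/def2-TZVP gives this step a reaction energy of -60.9 kcal/mol.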